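Two bonds have to be made in `FC(F)(F)[C:9]#[N+:4][S-:3].C1C[C:6](=[O:2])C1>>FC(F)(F)[C:9]1=[N:4][S:3][C:6]2(CCC2)[O:2]1`: C9-O2 and S3-C6. The molecule `[O:2]=[C:6]1CCC1` is a four-membered ring. Its carbonyl carbon is C6, and C9 carries the trifluoromethyl group. O2-C6 drops to a single bond. C9-N4 is drawn triple in `FC(F)(F)C#[N+][S-]` and double in `FC(F)(F)C1=NSC2(CCC2)O1`. The new ring of the product holds five atoms and shares one carbon with the four-membered ring. As drawn, from left to right, this step is a 1,3-dipolar cycloaddition of a nitrile sulfide to a carbonyl group.

How high does the saddle point of this step stand above the two molecules it starts from? A figure needs a convention: what follows is electronic energy at ωB97M-V/def2-TZVP on geometries from B3LYP-D3(BJ)/def2-SVP in the gas phase wherever nothing else is named, with each barrier counted from the separated molecules. The calculation finds a barrier in electronic energy above the separated molecules at ωB97M-V/def2-TZVP//B3LYP-D3(BJ)/def2-SVP in the gas phase that comes to 6.6 kcal/mol.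

Does that figure stay put when the kind of energy changes? With zero-point energy included, the saddle point has a barrier in electronic energy with zero-point energy above the separated molecules at ωB97M-V/def2-TZVP//B3LYP-D3(BJ)/def2-SVP in the gas phase that comes to 7.9 kcal/mol. Enthalpy brings a barrier in enthalpy above the separated molecules at ωB97M-V/def2-TZVP//B3LYP-D3(BJ)/def2-SVP in the gas phase that comes to 7.2 kcal/mol.

What, then, of the free energy of activation? It is the difference between the saddle point and the starting molecules once thermal terms are included, and it is the quantity that rate theory takes up. The harmonic treatment yields a barrier in free energy (harmonic, 1 atm) above the separated molecules at ωB97M-V/def2-TZVP//B3LYP-D3(BJ)/def2-SVP in the gas phase that comes to 21.2 kcal/mol. Another treatment of the low modes yields a barrier in free energy (low modes after Grimme, 1 atm) above the separated molecules at ωB97M-V/def2-TZVP//B3LYP-D3(BJ)/def2-SVP in the gas phase that comes to 20.8 kcal/mol. A change of standard state brings a barrier in free energy (harmonic, 1 M) above the separated molecules at ωB97M-V/def2-TZVP//B3LYP-D3(BJ)/def2-SVP in the gas phase that comes to 19.3 kcal/mol. The same change, with the low modes treated anew, brings a barrier in free energy (low modes after Grimme, 1 M) above the separated molecules at ωB97M-V/def2-TZVP//B3LYP-D3(BJ)/def2-SVP in the gas phase that comes to 18.9 kcal/mol.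

What happens to the electronic barrier when only the level of theory is exchanged? Keeping the structures of the saddle point and of the minima on both sides as B3LYP-D3(BJ)/def2-SVP gave them, the barrier in electronic energy above the separated molecules in the gas phase is 4.7 kcal/mol at B3LYP-D3(BJ)/def2-SVP, 7.1 kcal/mol at M06-2X/6-311+G(d,p), 6.3 kcal/mol at PBE0-D3(BJ)/def2-TZVP, 7.3 kcal/mol at ωB97X-D/def2-SVP and 6.6 kcal/mol at ωB97M-V/def2-TZVP. Three of these steps away from the level of the geometry can be stated on their own. In electronic energy in the gas phase, the change from B3LYP-D3(BJ)/def2-SVP to M06-2X/6-311+G(d,p)//B3LYP-D3(BJ)/def2-SVP raises the barrier, counted from the separated molecules, by 2.4 kcal/mol. Next, in electronic energy in the gas phase, the change from B3LYP-D3(BJ)/def2-SVP to PBE0-D3(BJ)/def2-TZVP//B3LYP-D3(BJ)/def2-SVP raises the barrier, counted from the separated molecules, by 1.6 kcal/mol. Likewise, in electronic energy in the gas phase, the change from B3LYP-D3(BJ)/def2-SVP to ωB97X-D/def2-SVP//B3LYP-D3(BJ)/def2-SVP raises the barrier, counted from the separated molecules, by 2.6 kcal/mol.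

Does a surrounding continuum move the barrier as well? Going from the gas phase to a conductor-like polarizable continuum model of toluene at B3LYP-D3(BJ)/def2-SVP, in electronic energy, raises the barrier, counted from the separated molecules, by 1.5 kcal/mol. Next, going from the gas phase to the SMD (solvation model based on density) continuum model of toluene at B3LYP-D3(BJ)/def2-SVP, in electronic energy, raises the barrier, counted from the separated molecules, by 2.8 kcal/mol. Two further models remain to be placed. Going from the gas phase to a conductor-like polarizable continuum model of acetonitrile at B3LYP-D3(BJ)/def2-SVP, in electronic energy, raises the barrier, counted from the separated molecules, by 2.8 kcal/mol. Likewise, going from the gas phase to the SMD (solvation model based on density) continuum model of acetonitrile at B3LYP-D3(BJ)/def2-SVP, in electronic energy, raises the barrier, counted from the separated molecules, by 3.4 kcal/mol.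

Where does the step lead once both new bonds stand?

The step ends with a -27.6 kcal/mol reaction energy in electronic energy between the minima at the two ends of the path at B3LYP-D3(BJ)/def2-SVP in the gas phase. The calculation closes on a -38.7 kcal/mol reaction energy in electronic energy between the minima at the two ends of the path at ωB97M-V/def2-TZVP//B3LYP-D3(BJ)/def2-SVP in the gas phase.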